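`CC(C)[S@:1]([S:7][CH3:2])=[O:4]`

Notes to self on this step. S1 carries an isopropyl group, a doubly bonded O4 and S7, and S7 carries a methyl group: C2, with H2 as one of its three hydrogens. The reactant is `CS[S@](=O)C(C)C`, and the reaction as drawn is `CC(C)[S@:1]([S:7][CH3:2])=[O:4]>>[CH2:2]=[S:7].CC(C)[S:1][OH:4]`. As drawn, from left to right, this step is a syn elimination of a thiosulfinate over five centres, giving a thiocarbonyl compound and a sulfenic acid. The left side is one molecule, the thiosulfinate, with S1 drawn as a stereocentre. The right side is two molecules: `[CH2:2]=[S:7]`, thioformaldehyde, with two hydrogens on C2, and `CC(C)[S:1][OH:4]`, the sulfenic acid, with the isopropyl group on S1 and a hydroxyl group made up of O4 and the former H2. H2 passes from C2 to O4: H2-C2 breaks and H2-O4 forms. S7-S1 breaks as well. C2-S7 rises to a double bond, and S1-O4 drops to a single bond. At the transition state, S1, S7, C2, H2 and O4 form a ring of five atoms. Each reaction energy is taken between the separate, relaxed molecules of the two sides; the energies are electronic, in the gas phase; the geometries come from B3LYP-D3(BJ)/def2-SVP and stay the same at both levels. From M06-2X/def2-TZVP to ωB97M-V/def2-TZVP this step's reaction energy goes from 25.8 kcal/mol to 26.6 kcal/mol, a shift of +0.8 kcal/mol. Over 96 counted steps of this class, the median shift is +1.5 kcal/mol and eight of ten fall between +0.9 kcal/mol and +2.0 kcal/mol; this step, one of those counted, lies under that span. For a further step of this class, add 1.5 kcal/mol to the value at M06-2X/def2-TZVP, and the result estimates that step's reaction energy at ωB97M-V/def2-TZVP, with a margin of 0.6 kcal/mol, as far as that span reaches from the median; what the margin covers is the shift's spread among the counted steps, not the error of either level. For this step the rule yields 25.8 kcal/mol plus 1.5 kcal/mol, that is 27.3 kcal/mol; the value computed at ωB97M-V/def2-TZVP is 26.6 kcal/mol; the two values lie 0.7 kcal/mol apart, outside the margin; without the median shift the two values lie 0.8 kcal/mol apart.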